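`C[C:5]1=[CH:13][CH:9]=[C:2](C(F)(F)F)[CH2:7][CH2:6]1.O=C1OC(=O)[CH:12]=[CH:3]1`

Start with the groups beside the reacting atoms: a trifluoromethyl group on C2, which is bonded to C7, and a methyl group on C5, which is bonded to C6, all in `C[C:5]1=[CH:13][CH:9]=[C:2](C(F)(F)F)[CH2:7][CH2:6]1.O=C1OC(=O)[CH:12]=[CH:3]1>>C[c:5]1[cH:13][cH:9][c:2](C(F)(F)F)[cH:7][cH:6]1.O=C1OC(=O)[CH2:12][CH2:3]1`. As drawn, from left to right, this step is a transfer of two hydrogens from a dihydroarene to an alkene, drawn as one step.

The molecule that gives up hydrogen, `C[C:5]1=[CH:13][CH:9]=[C:2](C(F)(F)F)[CH2:7][CH2:6]1`, is a six-membered carbon ring. C5-C13 and C9-C2 are drawn double, and the single bond C13-C9 joins them. C13 and C9 each bear one hydrogen, while C2 and C5 bear none beyond their groups. The remaining ring carbons, C7 and C6, are neighbouring methylene carbons: C7 carries H7 and one further hydrogen, and C6 carries H6 and one further hydrogen. The other molecule, `O=C1[CH:3]=[CH:12]C(=O)O1`, is maleic anhydride, a five-membered ring made of two carbonyl carbons, the ring oxygen, C3 and C12. C3-C12 is drawn double, and each of its carbons bears one hydrogen and one carbonyl carbon. Apart from their labels, C3 and C12 are alike in the drawing.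

Two bonds break, C7-H7 and C6-H6, and two form, H7-C3 and H6-C12. C3 takes its new hydrogen from the carbon bonded to the trifluoromethyl-bearing C2, and C12 takes its new hydrogen from the carbon bonded to the methyl-bearing C5. C3-C12 drops to a single bond. New in `C[c:5]1[cH:13][cH:9][c:2](C(F)(F)F)[cH:7][cH:6]1` is the benzene ring, with one hydrogen each on C7 and C6. In `O=C1[CH2:3][CH2:12]C(=O)O1`, succinic anhydride, C3 and C12 are methylene carbons with two hydrogens each.

In this class two molecules meet at the saddle point; its barriers here are measured from the separated molecules, at B3LYP-D3(BJ)/def2-SVP, on that level's own geometries and harmonic frequencies, each gas ideal at 1 atm, 298.15 K. A Gibbs free energy of activation adds to the electronic barrier the changes in zero-point energy, thermal enthalpy and, times minus the temperature, entropy. This step's barrier goes from 17.1 kcal/mol in electronic energy to 25.8 kcal/mol in free energy: by +8.7 kcal/mol. Two molecules become one unit at the saddle point, so free motion turns into vibration: the entropy term alone comes to +12.7 kcal/mol. With 50 of the class's steps counted the median correction is +8.7 kcal/mol; four in five range from +8.4 kcal/mol to +9.8 kcal/mol; the step told here lies inside that range. A margin of 1.1 kcal/mol around the electronic barrier plus 8.7 kcal/mol took in at least four in five of these steps: keep it for a further step. Here: 17.1 kcal/mol plus 8.7 kcal/mol makes 25.8 kcal/mol, against 25.8 kcal/mol computed: 0.0 kcal/mol apart, inside the margin. With the geometries unchanged, a better level, ωB97M-V/def2-TZVP, gives this step an electronic barrier of 29.2 kcal/mol.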